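`C[C:10](CO)=[CH2:1].CC(C)[C:8](=[O:6])[O:4][OH:3]>>C[C@:10]1(CO)[CH2:1][O:3]1.CC(C)[C:8]([OH:6])=[O:4]`

`C[C:10](CO)=[CH2:1].Clc1ccc([C:8](=[O:6])[O:4][OH:3])cc1>>C[C@:10]1(CO)[CH2:1][O:3]1.Clc1ccc([C:8]([OH:6])=[O:4])cc1`

Taken from left to right as drawn, each of the two reactions is an epoxidation of an alkene by a peracid (the Prilezhaev reaction).

A single group separates the two reactions: C8 bears an isopropyl group in the isopropyl member and a 4-chlorophenyl group in the 4-chlorophenyl member. The left-hand side of each reaction holds two molecules. One is an alkene with a double bond between C1 and C10, and with a methyl group and a hydroxymethyl group on C10. The other is a peracid: C8 is double-bonded to O6 and single-bonded to O4, O4 is bonded to O3, and O3 carries H3. The right-hand side also holds two molecules, an epoxide, which is a three-membered ring, and a carboxylic acid. In the epoxide, O3 bridges C1 and C10. In the acid, the former H3 is bonded to O6, and O4 is the doubly bonded oxygen on C8. The bonds C1-O3, C10-O3 and H3-O6 form, in both members alike. The bonds O3-H3 and O3-O4 break. C1-C10 drops to a single bond, O4-C8 rises to a double bond, and C8-O6 drops to a single bond. The changed group therefore stands on an atom whose bonds change, on both sides. On the left-hand side, O3 lies two atoms away from C8, through O4, and C1 and C10 belong to another molecule. On the right-hand side, the group is part of the acid, and the epoxide is identical in the two members.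

For both members the reaction energy is taken between the separate, relaxed molecules of the two sides, right-hand side less left-hand side; the reaction energies compared are electronic ones, for the gas phase; the same structures, those optimised at B3LYP-D3(BJ)/def2-SVP, are used at both levels; which member has the lower, that is the more negative, reaction energy is said only for differences above 1.0 kcal/mol.

The isopropyl member's reaction energy at M06-2X/def2-TZVP amounts to -56.3 kcal/mol, the 4-chlorophenyl member's to -57.4 kcal/mol; the 4-chlorophenyl member's reaction energy is the lower of the two, by 1.1 kcal/mol.

At ωB97M-V/def2-TZVP, -53.0 kcal/mol is computed as the reaction energy of the isopropyl member, -54.3 kcal/mol as that of the 4-chlorophenyl member: a difference of 1.3 kcal/mol, and the 4-chlorophenyl member lies lower.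

The difference, the 4-chlorophenyl member's reaction energy less the isopropyl member's, is itself a reaction energy: that of a formal exchange, the 4-chlorophenyl member's reaction run forwards and the isopropyl member's run backwards.

The shifts from M06-2X/def2-TZVP to ωB97M-V/def2-TZVP are +3.3 kcal/mol (the isopropyl member) and +3.1 kcal/mol (the 4-chlorophenyl member); with its sign, the difference is -1.1 kcal/mol before and -1.3 kcal/mol after the change, 0.2 kcal/mol apart.

Within the class (756 counted pairs from 492 reactions), signs aside, the median is 3.1 kcal/mol for a reaction energy's shift and 0.2 kcal/mol for a difference's change, and 0.4 kcal/mol bounds the change in eight pairs out of ten; a lower member can be named at M06-2X/def2-TZVP in 420 pairs: at ωB97M-V/def2-TZVP the same member is lower in 391, the other in none, and the call is too close in 29; this pair was itself counted for the class.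

On a further pair from this class, take the difference as it stands at M06-2X/def2-TZVP and use that value at ωB97M-V/def2-TZVP: eight pairs out of ten stay within 0.4 kcal/mol; the lower member stays the lower in 391 of 420 pairs that can be ranked; one reaction energy alone shifts by 3.1 kcal/mol in the median, at least double the 0.2 kcal/mol of a difference; whether either level is right in itself, these counts do not say.

This pair: a change of 0.2 kcal/mol in the difference, within the 0.4 kcal/mol that covers eight pairs in ten; and the 4-chlorophenyl member keeps the lower reaction energy from M06-2X/def2-TZVP to ωB97M-V/def2-TZVP.

How often such an estimate holds was counted on some computed cases of the class; for further cases it may hold less often.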